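Question: for the step `C=[CH:6][CH2:8][O:9]/[C:7](O)=N\C>>[O:9]=[CH2:8].C=[CH:6]/[C:7](O)=N\C`, how high is the barrier, how long are the changing carbon-carbon bonds at the saddle point, and where does the saddle point stand between the two sides?

The forecaster could see the drawn structures, the list of bonds that change, the level and the medium; it could see nothing that the calculation produced. The reactant is `C=[CH:6][CH2:8][O:9]/[C:7](O)=N\C`. In it O9 joins C8 to C7, C8 is bonded to C6, and C7 also carries a hydroxyl group and a methylimino group. The products are `[O:9]=[CH2:8]` and `C=[CH:6]/[C:7](O)=N\C`. Between the drawn pictures C7-C6 forms, C8-C6 breaks and C7-O9 breaks, while C8-O9 rises to a double bond. The four reacting atoms C6, C7, C8 and O9 make a ring of four at the transition state.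

The forecaster reasoned that a ring of four atoms offers the electrons no favourable cyclic shift of the kind that a ring of six would allow. It reasoned that two strong single bonds would have to be weakened at once, and that the new carbon-carbon bond and the growing carbonyl group would repay only part of this at the saddle point. The forecaster thought that the groups on C7 could help this carbon attach to the alkene carbon, and that the help would be slight. A barrier of the height of a thermally disfavoured rearrangement was therefore expected. For the geometry the forecaster pictured both carbon-carbon contacts as stretched partial bonds, each expected to be made or broken to a like degree. The transition state should then stand in the middle between reactant and products.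

Now the calculation, beginning with the geometry. The saddle point shows 1.73 Å for C7-C6 and 1.73 Å for C8-C6 and 1.92 Å for C7-O9 at the transition state. On the two carbon-carbon distances: C7-C6 at the transition state, 1.73 Å, and C8-C6, 1.73 Å, are about the same. For what comes next, the bond orders are of Wiberg's kind, in the IAO basis and the charges are IAO charges, at B3LYP-D3(BJ)/def2-SVP on the data set's geometries. The calculation gives C7-C6 with a bond order of 0.60 at the transition state, C8-C6 with a bond order of 0.66 and C7-O9 with a bond order of 0.35. The carbonyl bond in the making appears as C8-O9 with a bond order of 1.20. On how far each bond has come: C7-C6 has made 57% of its change in bond order, and C8-C6 has made 36% of its change in bond order. For the carbon-oxygen bond, C7-O9 has made 64% of its change in bond order. Over all three, the three forming and breaking bonds have made 52% of their change in bond order on average. The charges in the ring are given as C7 with a charge of 0.47 e and O9 with a charge of -0.58 e.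

The energies need a convention: what follows is electronic energy at B3LYP-D3/TZVP in the gas phase wherever nothing else is named, with each barrier counted from the reactant as the data set optimised it on its own. The RGD1 data set reports no path followed from this saddle point at a DFT level; it assigned the saddle point to this reaction with a trained classifier; the energies, at B3LYP-D3/TZVP, are the set's own, and the bond orders and charges are ours, at B3LYP-D3(BJ)/def2-SVP on the set's geometries. The calculation gives a barrier in electronic energy at B3LYP-D3/TZVP in the gas phase (above the reactant as the data set optimised it on its own) that comes to 91.4 kcal/mol. For the two sides it gives a reaction energy in electronic energy at B3LYP-D3/TZVP in the gas phase (between the molecules of the two sides, each as the data set optimised it on its own) that comes to 14.5 kcal/mol. The back reaction has a reverse barrier of 76.9 kcal/mol in electronic energy at B3LYP-D3/TZVP in the gas phase (above the separate products, each as the data set optimised it on its own).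

The verdicts come item by item. On the barrier: the blind forecast of 58.0 kcal/mol for the barrier in electronic energy at B3LYP-D3/TZVP in the gas phase (above the reactant as the data set optimised it on its own) was 33.4 kcal/mol too low. On the forming bond: the blind forecast of 2.15 Å for C7-C6 at the transition state was 0.42 Å too long. On the breaking carbon-carbon bond: the forecast of 2.10 Å for C8-C6 was 0.37 Å too long. On the place of the saddle point: the blind forecast that the transition state would be central holds: the transition state is central.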